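The carbodiimide `CN=[C:5]=[N:2]C1CCC1` has C5 at its centre with a nitrogen on each side: N2 carries a cyclobutyl group, and the other nitrogen carries a methyl group. The carboxylic acid `C[C:9](=[O:6])[OH:1]` has C9 as its carbonyl carbon, bearing a methyl group, the carbonyl oxygen O6 and the hydroxyl oxygen O1, and H1 sits on O1. The product side is one molecule, `C/N=[C:5](/[NH:2]C1CCC1)[O:6][C:9](C)=[O:1]`. As drawn, from left to right, this step is an addition of a carboxylic acid to a carbodiimide over a ring of six, giving the O-acylisourea.

The new bonds on the product side are C5-O6 and N2-H1. O1-H1 is gone: H1 passes from O1 to N2. O6, the carbonyl oxygen of the acid, is now bonded to both C5 and C9, and O6-C9 drops to a single bond. C9-O1 rises to a double bond, and O1 is now the carbonyl oxygen of an acetyl group on O6. N2-C5 drops to a single bond, and C5 now has three neighbours: N2, O6 and the methyl-bearing nitrogen, to which it holds its one double bond. N2 now also has three neighbours: C5, the former H1 and the ring carbon of the cyclobutyl group.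

The comparison is of electronic energies in the gas phase; reaction energies are differences between the separate, relaxed molecules of the two sides; the geometries come from B3LYP-D3(BJ)/def2-SVP and stay the same at both levels. At B3LYP-D3(BJ)/def2-SVP this step's reaction energy is -20.7 kcal/mol; at ωB97M-V/def2-TZVP it is -18.2 kcal/mol; the shift is +2.5 kcal/mol. For this class (49 counted steps), the shift has its median at +2.3 kcal/mol; +2.0 kcal/mol to +3.1 kcal/mol holds eight of ten; among those counted, this step lies inside that span. With a further step of this class in hand, the class's rule gives its reaction energy at ωB97M-V/def2-TZVP as the one at B3LYP-D3(BJ)/def2-SVP plus 2.3 kcal/mol; the margin is 0.8 kcal/mol, that span's farthest reach from its median; what the margin covers is the shift's spread among the counted steps, not the error of either level. This step by the rule: -20.7 kcal/mol plus 2.3 kcal/mol comes to -18.4 kcal/mol, against -18.2 kcal/mol at ωB97M-V/def2-TZVP; 0.2 kcal/mol apart, inside the margin.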